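`C/[CH:6]=[CH:5]/[CH2:8][O:4]/[CH:2]=[CH:3]/C1CCCC1>>C[C@H:6]([CH:5]=[CH2:8])[C@H:3](C1CCCC1)[CH:2]=[O:4]`

`C/[CH:6]=[CH:5]/[CH2:8][O:4]/[CH:2]=[CH:3]/C1CC1>>C[C@@H:6]([CH:5]=[CH2:8])[C@@H:3](C1CC1)[CH:2]=[O:4]`

The two reactions drawn here belong to one class: read from left to right, each is a Claisen-type [3,3]-sigmatropic rearrangement of an allyl vinyl or allyl aryl ether, sulfide or amine.

The single change between the two structures is the ring on C3: a cyclopentyl group in the cyclopentyl member, a cyclopropyl group in the cyclopropyl member. Each reactant is an open-chain ether whose oxygen, O4, joins two carbon units. On one side stands the vinyl unit, with C2 bonded to O4 and double-bonded to C3. On the other stands the allyl unit, in which C8 is a methylene carbon bonded to O4 and C5, C5 is double-bonded to C6, and C6 carries a methyl group. Both double bonds of each reactant are drawn trans. In both members one bond forms, C3-C6, and one breaks, O4-C8. In the same step C2-O4 rises to a double bond, C8-C5 rises to a double bond, C3-C2 drops to a single bond and C5-C6 drops to a single bond. The varied ring therefore stands directly on a reacting atom, one end of the new bond. Each product is an aldehyde: O4 is the carbonyl oxygen on C2, and C2 is bonded to C3. C3 bears the ring and is bonded to C6, which bears the methyl group and a terminal vinyl group made of C5 and C8.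

No structure is optimised anew for either level: the geometries are those of B3LYP-D3(BJ)/def2-SVP; at 1.0 kcal/mol or less a gap counts as too close to call; both members' barriers are counted from the reactant at its lowest located minimum; the numbers compared are electronic energies in the gas phase.

The barriers at M06-2X/def2-TZVP are 34.5 kcal/mol for the cyclopentyl member and 31.7 kcal/mol for the cyclopropyl member; the gap is 2.8 kcal/mol, and the lower barrier is the cyclopropyl member's.

At ωB97M-V/def2-TZVP one finds a barrier of 33.5 kcal/mol for the cyclopentyl member and of 30.9 kcal/mol for the cyclopropyl member, a gap of 2.6 kcal/mol with the cyclopropyl member as the lower.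

With the change of level the cyclopentyl member's barrier moves by -1.0 kcal/mol and the cyclopropyl member's by -0.8 kcal/mol: the gap (the cyclopropyl member's barrier less the cyclopentyl member's) goes from -2.8 kcal/mol to -2.6 kcal/mol and so moves by 0.2 kcal/mol.

Among 1,459 counted pairs that 1,490 reactions of the class form, a barrier's move has a median size of 1.2 kcal/mol, a gap's move one of 0.2 kcal/mol, and eight of ten gaps move by no more than 0.4 kcal/mol; the order that is called at M06-2X/def2-TZVP, in 820 pairs, stands at ωB97M-V/def2-TZVP in 753, is turned round in none and is too close to call in 67; this pair is among those counted.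

If a further pair of this class is in question, what the gap is at M06-2X/def2-TZVP serves as the estimate at ωB97M-V/def2-TZVP, and eight of ten stay within 0.4 kcal/mol of that; against a gap's 0.2 kcal/mol, a barrier's own median move is 1.2 kcal/mol: twice as much or more; what is counted is what the change of level does to a pair's gap, not the error of either level.

This pair's own move of the gap, 0.2 kcal/mol, lies within the 0.4 kcal/mol that covers eight cases of ten; and the order stands: the lower barrier is the cyclopropyl member's at M06-2X/def2-TZVP and at ωB97M-V/def2-TZVP.

How often such an estimate holds was counted on some computed cases of the class; for further cases it may hold less often.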